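In the reaction as drawn, `[N-:4]=[N+:7]=[O:6].Clc1cccc(C[C:1]#[CH:8])c1>>Clc1cccc(C[c:1]2[n:4][n:7][o:6][cH:8]2)c1`, the alkyne carbon C8 is terminal and bears one hydrogen, while C1 bears a methylene group that links it to a benzene ring with chlorine meta to that link. The step drawn here, read from left to right, is a 1,3-dipolar cycloaddition of nitrous oxide to an alkyne. In nitrous oxide the atoms run in a chain of three: N4 at one end carries the formal negative charge, N7 in the middle carries the formal positive charge, and O6 stands at the other end with no formal charge. Two bonds form, O6-C8 and N4-C1, and each joins one end of that chain to one alkyne carbon; at the saddle point the reacting atoms form a ring of five atoms. C8-C1, drawn triple in the alkyne, and O6-N7 and N7-N4, each drawn double in nitrous oxide, stand as ring bonds in the product. In that five-membered ring, C8 now bears oxygen and its hydrogen, C1 bears nitrogen and the methylene group, and N7 links N4 to O6. The two barriers are taken from the separated molecules; one level serves throughout, B3LYP-D3(BJ)/def2-SVP in the gas phase, for geometries and harmonic frequencies too; in this class two molecules meet at the saddle point. The zero-point energy is the vibrational energy left at absolute zero; the saddle point's share less the starting point's is added to the electronic barrier. This step's barrier goes from 23.6 kcal/mol in electronic energy to 24.2 kcal/mol with zero-point energy: by +0.6 kcal/mol. Over 119 counted steps of the class: a median correction of +0.6 kcal/mol, +0.5 kcal/mol to +0.7 kcal/mol for four in five; this step's correction lies inside that range. An estimate for a further step of the class: its electronic barrier and 0.6 kcal/mol on top, give or take 0.1 kcal/mol; at least four counted steps in five bear that out. Here: 23.6 kcal/mol plus 0.6 kcal/mol makes 24.2 kcal/mol, against 24.2 kcal/mol computed: 0.0 kcal/mol apart, inside the margin.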